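`CC(C)[C:1]#[N+:9][O-:2].C/[CH:8]=[CH:6]/Cl`

Two bonds have to be made: C1-C8 forms between the nitrile oxide carbon and the methyl-bearing alkene carbon, and O2-C6 forms between the terminal oxygen and the chlorine-bearing alkene carbon. The whole reaction is `CC(C)[C:1]#[N+:9][O-:2].C/[CH:8]=[CH:6]/Cl>>CC(C)[C:1]1=[N:9][O:2][C@@H:6](Cl)[C@@H:8]1C`. In `CC(C)[C:1]#[N+:9][O-:2]` the carbon C1 carries an isopropyl group and is drawn with a triple bond to N9, which holds a formal positive charge and is bonded to the formally negative O2. In `C/[CH:8]=[CH:6]/Cl` the carbons C8 and C6 share a double bond, with a methyl group on C8 and a chlorine on C6. In the product `CC(C)[C:1]1=[N:9][O:2][C@@H:6](Cl)[C@@H:8]1C` these atoms are joined in a five-membered ring. Within that ring C1-N9 drops to a double bond and C8-C6 drops to a single bond. The reacting atoms C1, N9, O2, C6 and C8 form a ring of five atoms at the transition state.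

The drawn structures leave several things open. How high is the barrier? Where on the path does the transition state lie? Do the two new bonds change together or one after the other?

Two conventions are needed for what comes next. On the bonding side, by bond order is meant the Wiberg bond order in the IAO basis, by charge the IAO charge. On the energy side, unless something else is named, an energy here is an electronic energy at B3LYP-D3(BJ)/def2-SVP in the gas phase, and a barrier is counted from the complex of the two partners.

The path is read from the reactant end, and the things to watch are the two distances across the gap between the partners. In the calculation, 1% into the stretch of the path in which the bonds change, the electronic energy at B3LYP-D3(BJ)/def2-SVP in the gas phase stands at 12.0 kcal/mol above the complex of the two partners; C1-C8 is 2.52 Å long (bond order 0.06), O2-C6 is 2.63 Å long (0.05).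

The next thing to look for is the top of the energy profile and its place on the path. According to the computed path, the transition state lies at 31% of the stretch of the path in which the bonds change. The geometry there belongs to this point of the path: 31% into the stretch of the path in which the bonds change, the electronic energy at B3LYP-D3(BJ)/def2-SVP in the gas phase stands at 18.7 kcal/mol above the complex of the two partners; C1-C8 is 2.14 Å long (bond order 0.33), O2-C6 is 2.37 Å long (0.22). The climb comes out as an 18.7 kcal/mol barrier in electronic energy above the complex of the two partners at B3LYP-D3(BJ)/def2-SVP in the gas phase. On the same geometries a second functional with a triple-zeta basis yields a 20.7 kcal/mol barrier in electronic energy above the complex of the two partners at ωB97M-V/def2-TZVP//B3LYP-D3(BJ)/def2-SVP in the gas phase.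

Beyond the top, the carbon-carbon and the carbon-oxygen contacts are again the quantities to follow, now on the product side of the profile. In the computed structures, 74% into the stretch of the path in which the bonds change, the electronic energy at B3LYP-D3(BJ)/def2-SVP in the gas phase stands at 8.1 kcal/mol below the complex of the two partners; C1-C8 is 1.62 Å long (bond order 0.90), O2-C6 is 1.91 Å long (0.66).

What remains is the question of sequence. Two markers of progress bear on it, one for each new bond. For the carbon-carbon bond, C1-C8 reaches half of its change at 40% of the stretch of the path in which the bonds change. For the carbon-oxygen bond, O2-C6 reaches half of its change at 58% of that stretch. As for the number of stages, the path runs in one stage. On the sequence itself, along the path O2-C6 lags behind C1-C8.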